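`[c:3]1([c:10]([C:8]#N)c(=O)[nH]c(-c2ccccc2)[cH:4]1)-[c:2]1[c:7](ccc(C)[cH:9]1)[OH:6]`

The bond C2-C3 is the part that moves, and that is the short answer to your question about how this molecule turns. Here it is: `[c:3]1([c:10]([C:8]#N)c(=O)[nH]c(-c2ccccc2)[cH:4]1)-[c:2]1[c:7](ccc(C)[cH:9]1)[OH:6]`. Energies and structures stem from OrbMol v2, which is a neural network potential. That bond joins a benzene ring, which carries a methyl group, to a pyridone ring, which carries a phenyl group and has a carbonyl beside its ring nitrogen. The methyl and phenyl groups sit beyond the atoms flanking the bond, and they simply ride along. What happens here is a biaryl-type turn through the plane. Start and end are drawn alike, and no bond forms or breaks along the way. Picture holding the benzene ring still while the pyridone ring swings about the axis. Which atoms have to get past each other? Around C2-C3, C9 bears a hydrogen, C7 bears a hydroxy group, C4 bears a hydrogen and C10 bears a cyano group. In the flat form C7 lines up with C4, and C9 with C10.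

The drawing leaves the shape open, and that gives you some questions to carry along. How far apart do the ring planes stand at each stage? Does the bond C2-C3 stretch on the way over? How near do O6 and H4 come, and H9 and C8? What does the passage cost, and does either form end up below the other?

Take the geometry at the three points first. The twist of one ring against the other is about 55° in the starting form, 0° at the top of the barrier and about 55° in the final form. The torsion C7-C2-C3-C10 is 180° at the top of the barrier. C2-C3 is 1.48 Å in the starting form, 1.50 Å at the top of the barrier and 1.48 Å in the final form. The angle C9-C2-C3 keeps the value 120° from start to end. Turn next to the contacts that the passage brings. At the top of the barrier, where C7 meets C4, O6···H4 is down to 1.94 Å. At the top of the barrier, where C9 meets C10, H9···C8 is down to 2.07 Å. The potential aims to copy ωB97M-V with def2-TZVPD. With the geometry in hand, we can read the energies. Gas-phase electronic energy is meant, measured from the starting form, except where stated. The passage costs a barrier of 9.2 kcal/mol in electronic energy. The path began from one starting conformer. The thermal accounting of the same step gives 10.9 kcal/mol as the free energy of activation at 298 K (Grimme's treatment of low modes). Compare the ends of the path as well. The end minus the start is 0.3 kcal/mol in electronic energy, too little to call one the lower. In free energy at 298 K, the end minus the start is 0.9 kcal/mol. Keep a limit in mind when you quote these figures. Only this passage was computed, not the one that brings C7 past C10.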